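As drawn, the methyl member `C=[C:2]=[CH:9]/[C:3](C)=[N:8]/C` and the hydrogen member `[H]/[N:8]=[C:3](\C)[CH:9]=[C:2]=C` carry the same chain of reacting atoms: the imine nitrogen N8 is doubly bonded to C3, C3 bears a methyl group and is joined to C9, and C9 is doubly bonded to C2, the middle carbon of an allene whose outer end is a methylene group. The step is a ring closure. N8-C2 forms, and the product `C=[C:2]1[CH:9]=[C:3](C)[N:8]1C` or `C=[C:2]1[CH:9]=[C:3](C)[NH:8]1` is a four-membered ring with the methylene group outside it on C2. Within the ring, C9-C2 drops to a single bond, C3-C9 rises to a double bond, and C3-N8 drops to a single bond. At the saddle point the reacting atoms form a ring of four atoms. The one group that is changed sits directly on N8, an atom that takes up a new bond.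

The forecaster reasoned that two effects of the methyl group would oppose each other. An alkyl group on nitrogen was expected to make N8 the better donor toward the middle allene carbon, and that donation should help the closure. The forecaster thought the added group would also need room between its neighbours in the product, but it reasoned that this cost would be only partly felt at the saddle point. On balance the forecaster expected the donation to outweigh the cost by a small margin.

For the energies, what follows is electronic energy at ωB97M-V/def2-TZVP on geometries from B3LYP-D3(BJ)/def2-SVP in the gas phase wherever nothing else is named, with each barrier counted from the minimum at the reactant end of the path. On the order of the two barriers, the blind forecast that the methyl member would have the lower barrier holds: the barrier in electronic energy above the minimum at the reactant end of the path at ωB97M-V/def2-TZVP//B3LYP-D3(BJ)/def2-SVP in the gas phase for the hydrogen member, 34.8 kcal/mol, is higher than that for the methyl member, 32.0 kcal/mol. In the calculation the barrier in electronic energy above the minimum at the reactant end of the path at ωB97M-V/def2-TZVP//B3LYP-D3(BJ)/def2-SVP in the gas phase of the methyl member lies 2.8 kcal/mol below that of the hydrogen member. The blind forecast of 1.5 kcal/mol for the gap by which the methyl member would lie below the other, both barriers taken in electronic energy above the minimum at the reactant end of the path at ωB97M-V/def2-TZVP//B3LYP-D3(BJ)/def2-SVP in the gas phase, came out 1.3 kcal/mol too small, which counts as a hit.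

The changed group stands on N8. The bond to ask about next is N8-C2, and with it the atoms at its two ends. For the charges, bond orders are Wiberg bond orders in the IAO basis and charges are IAO charges, at B3LYP-D3(BJ)/def2-SVP. At the saddle point the two members are about the same in the N8-C2 distance and the charge on C2, all at the transition state. The nitrogen itself is another matter: the charge on N8 at the transition state of the hydrogen member, -0.41 e, is more negative than that at the transition state of the methyl member, -0.26 e. As to the place of the saddle point on the path, the transition state is central in both members.

Where the step ends is the remaining question, and here the reaction energy in electronic energy between the minima at the two ends of the path at ωB97M-V/def2-TZVP//B3LYP-D3(BJ)/def2-SVP in the gas phase for the methyl member, 0.2 kcal/mol, is lower than that for the hydrogen member, 3.1 kcal/mol. A second view of both barriers closes the case. The optimised structures yield a barrier for the methyl member of 30.3 kcal/mol in electronic energy above the minimum at the reactant end of the path at B3LYP-D3(BJ)/def2-SVP in the gas phase. The counterpart is a barrier for the hydrogen member of 33.6 kcal/mol in electronic energy above the minimum at the reactant end of the path at B3LYP-D3(BJ)/def2-SVP in the gas phase.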